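`COC(=O)[C:7]1=[C:8](COC(C)=O)[CH2:4][N:9]=[N:5][CH2:3]1`

Start with the ring, and with what sits on it. C7 carries a methyl ester group, and its neighbour C8 carries an acetoxymethyl group. These two carbons share the ring's carbon-carbon double bond. C3 and C4 are plain methylene carbons, and each one is tied to a nitrogen of the ring, C3 to N5 and C4 to N9. Here is the step as drawn: `COC(=O)[C:7]1=[C:8](COC(C)=O)[CH2:4][N:9]=[N:5][CH2:3]1>>COC(=O)[C:7]([C:8](COC(C)=O)=[CH2:4])=[CH2:3].[N:9]#[N:5]`.

The step drawn here, read from left to right, is a retro-Diels-Alder loss of dinitrogen from a 3,6-dihydropyridazine to a diene.

Which bonds have to change? C3-N5 and C4-N9 break, so the two nitrogens leave the ring as dinitrogen. C4-C8 and C7-C3 each rise to a double bond, and C8-C7 drops to a single bond. N5-N9 rises to the triple bond of dinitrogen.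

What would you predict from the drawing alone? The forecaster pictured a single cyclic transition state stabilised by delocalisation. It reasoned that the ester conjugation developing at C7 should ease the climb slightly. The forecaster reasoned that dinitrogen was an exceptionally stable fragment to release. It expected a strongly downhill step ending in a diene conjugated with the ester carbonyl.

Now you need a convention for the numbers: unless something else is named, an energy here is an electronic energy at ωB97M-V/def2-TZVP on geometries from B3LYP-D3(BJ)/def2-SVP in the gas phase, and a barrier is counted from the reactant at its lowest located minimum. So how high is the climb? The calculation gives a barrier in electronic energy above the reactant at its lowest located minimum at ωB97M-V/def2-TZVP//B3LYP-D3(BJ)/def2-SVP in the gas phase that comes to 11.3 kcal/mol. As to the height of this saddle point, the blind forecast of 30.0 kcal/mol for the barrier in electronic energy above the reactant at its lowest located minimum at ωB97M-V/def2-TZVP//B3LYP-D3(BJ)/def2-SVP in the gas phase was 18.7 kcal/mol too high.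

That is the bare electronic energy, and it is the first of several kinds. Zero-point energy comes next, and with it you have a barrier in electronic energy with zero-point energy above the reactant at its lowest located minimum at ωB97M-V/def2-TZVP//B3LYP-D3(BJ)/def2-SVP in the gas phase that comes to 9.6 kcal/mol.

The enthalpy of activation is the difference in enthalpy between the saddle point and the reactant, the heat that must be taken up at constant pressure to get there. For this step you find a barrier in enthalpy above the reactant at its lowest located minimum at ωB97M-V/def2-TZVP//B3LYP-D3(BJ)/def2-SVP in the gas phase that comes to 9.6 kcal/mol.

What about free energy? Here the calculation shows a barrier in free energy (harmonic, 1 atm) above the reactant at its lowest located minimum at ωB97M-V/def2-TZVP//B3LYP-D3(BJ)/def2-SVP in the gas phase that comes to 10.6 kcal/mol. Change the standard state and you read a barrier in free energy (harmonic, 1 M) above the reactant at its lowest located minimum at ωB97M-V/def2-TZVP//B3LYP-D3(BJ)/def2-SVP in the gas phase that comes to 10.6 kcal/mol. Now treat the low modes differently, and you arrive at a barrier in free energy (low modes after Grimme, 1 atm) above the reactant at its lowest located minimum at ωB97M-V/def2-TZVP//B3LYP-D3(BJ)/def2-SVP in the gas phase that comes to 10.0 kcal/mol. The other standard state then gives a barrier in free energy (low modes after Grimme, 1 M) above the reactant at its lowest located minimum at ωB97M-V/def2-TZVP//B3LYP-D3(BJ)/def2-SVP in the gas phase that comes to 10.0 kcal/mol.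

Where does the step lead? The path has a reaction energy in electronic energy between the minima at the two ends of the path at B3LYP-D3(BJ)/def2-SVP in the gas phase that comes to -31.2 kcal/mol. It also has a reaction energy in electronic energy between the minima at the two ends of the path at ωB97M-V/def2-TZVP//B3LYP-D3(BJ)/def2-SVP in the gas phase that comes to -36.8 kcal/mol. The step closes with a reaction energy in electronic energy between the separate, relaxed molecules of the two sides at ωB97M-V/def2-TZVP//B3LYP-D3(BJ)/def2-SVP in the gas phase that comes to -34.7 kcal/mol. The blind forecast of -44.0 kcal/mol for the reaction energy in electronic energy between the separate, relaxed molecules of the two sides at ωB97M-V/def2-TZVP//B3LYP-D3(BJ)/def2-SVP in the gas phase was 9.3 kcal/mol too low.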